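Start at the reactant end of the path, with the molecule as drawn: `CC[C@@H](C)/[C:5](C)=[NH+:8]\[O-:1]`. Read it like any substrate on a scheme. C5 is a carbon with three substituents: a methyl group, a sec-butyl group and a double bond to N8. N8 carries one hydrogen and a formal plus charge. O1 has a formal minus charge, and its only bond at this end of the path is the one to N8. The two charges lie on neighbouring atoms, and C5 has no bond to oxygen yet.

The step as a whole is `CC[C@@H](C)/[C:5](C)=[NH+:8]\[O-:1]>>CCC(C)[C:5]1(C)[O:1][NH:8]1`. On the product side the formal charges are gone, and C5, O1 and N8 are joined in a ring of three atoms. The methyl and sec-butyl groups are both still on C5, and the hydrogen is still on N8. Reading the two sides against each other gives the bookkeeping. C5-O1 forms. C5-N8 drops to a single bond. N8-O1 is drawn as a single line on both sides, and the drawing alone tells you nothing about it. No atom leaves and none comes in: this is one molecule closing on itself.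

Anyone thinking of chasing a ring like this wants some plain answers. How high is the climb from the open form to the ring? Where on the path does the transition state stand? Does the path stop at an intermediate on the way across, or run straight through? And how far has the new bond got at points along the way?

For all that comes next, unless something else is named, an energy here is an electronic energy at B3LYP-D3(BJ)/def2-SVP in the gas phase, and a barrier is counted from the minimum at the reactant end of the path. The bond orders are of Wiberg's kind, in the IAO basis.

The climb comes first. The calculation finds a 51.7 kcal/mol barrier in electronic energy above the minimum at the reactant end of the path at B3LYP-D3(BJ)/def2-SVP in the gas phase. Beside it stands a 47.4 kcal/mol barrier in electronic energy above the minimum at the reactant end of the path at ωB97M-V/def2-TZVP//B3LYP-D3(BJ)/def2-SVP in the gas phase.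

Next, the place of the summit. The transition state comes at 5% of the stretch of the path in which the bonds change, and judged by how far the bond changes have come, the transition state is early. On the matter of an intermediate, the path runs in one stage.

Now the new bond. On the way down from the transition state, the thing to watch is the gap between C5 and O1. At 25% of the stretch of the path in which the bonds change the electronic energy at B3LYP-D3(BJ)/def2-SVP in the gas phase is 49.1 kcal/mol above the minimum at the reactant end of the path, with C5-O1 at 1.93 Å (bond order 0.57). Where along the stretch does this bond reach its midpoint? C5-O1 is half changed at 34% of the stretch of the path in which the bonds change. Keep an eye on the same two atoms as the stretch runs out. At 96% of the stretch of the path in which the bonds change the electronic energy at B3LYP-D3(BJ)/def2-SVP in the gas phase is 21.3 kcal/mol above the minimum at the reactant end of the path, with C5-O1 at 1.51 Å (bond order 0.88). The point at 96% of that stretch is not the path's end: its energy stands 9.4 kcal/mol above the minimum at the product end of the path. The calculation gives a reaction energy in electronic energy between the minima at the two ends of the path at B3LYP-D3(BJ)/def2-SVP in the gas phase that comes to 11.9 kcal/mol. B3LYP-D3(BJ)/def2-SVP puts this step's reaction energy too high: on the same geometries ωB97M-V/def2-TZVP gives +4.2 kcal/mol.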